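`Br[C:7]1=[C:4](c2ccccc2)[C@H:2]2CC[C@@H:1]1[C:5]2=[O:6]>>[O+:6]#[C-:5].Br[C:7]1=[CH:1]CC[CH:2]=[C:4]1c1ccccc1`

`F[C:7]1=[C:4](c2ccccc2)[C@@H:2]2CC[C@H:1]1[C:5]2=[O:6]>>[O+:6]#[C-:5].F[C:7]1=[CH:1]CC[CH:2]=[C:4]1c1ccccc1`

One class holds both reactions shown: taken from left to right as drawn, either one is a cheletropic loss of carbon monoxide from a cyclic ketone to a diene.

The single change between the two: the bromo member carries a bromine atom on C7, and the fluoro member carries a fluorine atom there. Left-hand side of each: one bridged bicyclic ketone. C1 and C2 are its bridgeheads, and C5, the carbonyl carbon, is the one-atom bridge between them, double-bonded to O6. Right-hand side of each: two molecules, carbon monoxide and a six-membered ring carrying two carbon-carbon double bonds. The bond changes are the same for both members. C1-C5 breaks and C2-C5 breaks, which leaves C5 and O6 as carbon monoxide, drawn with a triple bond between them. C1-C7 rises to a double bond, C4-C2 rises to a double bond, and C7-C4 drops to a single bond. The halogen sits on C7 on both sides, so it stands directly on an atom whose bonds change. C7 is also bonded to C1, one of the two carbons that lose C5, and it is two bonds away from C2, the other one. C5 is two bonds away from C7 on the left-hand side, through C1.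

Either member's reaction energy is a difference between the separate, relaxed molecules of the two sides: right-hand side less left-hand side; the same structures, those optimised in the gas phase, are used in both media; lower means further towards the negative; at 1.0 kcal/mol or less apart, two reaction energies are too close to call; the four reaction energies are electronic energies, computed at B3LYP-D3(BJ)/def2-SVP.

In the gas phase the reaction energy of the bromo member is 14.0 kcal/mol and that of the fluoro member 11.9 kcal/mol; the two differ by 2.1 kcal/mol, with the fluoro member the lower.

Taken in a conductor-like polarizable continuum model of acetonitrile, the reaction energy is 15.2 kcal/mol in the bromo member's case and 13.3 kcal/mol in the fluoro member's: the fluoro member is lower in reaction energy by 1.9 kcal/mol.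

The difference, the fluoro member's reaction energy less the bromo member's, is what a formal exchange would cost or give: the fluoro member's reaction forwards together with the bromo member's backwards.

The bromo member's reaction energy shifts by +1.2 kcal/mol between the gas phase and the conductor-like model of acetonitrile; the fluoro member's shifts by +1.4 kcal/mol; with its sign, the difference is -2.1 kcal/mol before and -1.9 kcal/mol after the change, 0.2 kcal/mol apart.

From 264 reactions of this class 320 pairs were formed and counted: one reaction energy shifts by 2.3 kcal/mol and a pair's difference by 0.4 kcal/mol (median sizes); in eight pairs out of ten the difference changes by 0.9 kcal/mol at most; for the 192 pairs that can be ranked in the gas phase, the ranking in the conductor-like model of acetonitrile is the same in 175, reversed in none and too close to call in 17; this pair is part of that count.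

If the pair is a new one of this class, the difference in the gas phase serves as the estimate in the conductor-like model of acetonitrile, to within 0.9 kcal/mol eight times out of ten; the ranking is kept in 175 of 192 ranked pairs; for a single reaction energy the median shift is 2.3 kcal/mol, two times the difference's 0.4 kcal/mol or more; what is measured is the change of medium, not the error of the continuum model.

Held against that rule, this pair's difference changes by 0.2 kcal/mol, within the rule's 0.9 kcal/mol; the ranking is the same both times: the fluoro member lies lower in the gas phase and in the conductor-like model of acetonitrile.

How often such an estimate holds was counted on some computed cases of the class; for further cases it may hold less often.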